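`C[C@@H:4](c1ccoc1)[OH:6].COC[N:5]=[CH2:7]`

C4 carries a methyl group, a furan ring, the hydrogen H4 and the oxygen O6, and O6 carries H6. In the other partner C7 is a methylene end, doubly bonded to N5, and N5 bears the methoxymethyl group. Those atoms are all that can be trusted so far. The reaction as drawn is `C[C@@H:4](c1ccoc1)[OH:6].COC[N:5]=[CH2:7]>>C[C:4](c1ccoc1)=[O:6].COC[NH:5][CH3:7]`.

As drawn, from left to right, this step is an uncatalysed transfer of two hydrogens from an alcohol to an imine.

Which bonds must change? Two bonds break, H4-C4 and O6-H6, and two form, H4-C7 and H6-N5. C4-O6 rises to a double bond and C7-N5 drops to a single bond.

The forecaster pictured one cyclic double transfer with no charged intermediate. The forecaster reasoned that H6 would shift cheaply between oxygen and nitrogen as a proton. H4 would have to pass from carbon to carbon as a hydride, and that motion should set the barrier. The forecaster reasoned that partial proton transfer should make C7 more electrophilic and C4 a better hydride donor, so H6-N5 should change before H4-C4. The forecaster concluded that no stable ion pair would form, so the path should run in one stage. The transition state should be central. The forecaster expected the furan ring and the methyl group on C4 to lower the barrier, and it judged that the unsubstituted C7 should favour the incoming hydride.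

Now for the calculation. Unless something else is named, an energy here is an electronic energy at B3LYP-D3(BJ)/def2-SVP in the gas phase and a barrier is counted from the complex of the two partners. By bond order is meant the Wiberg bond order in the IAO basis.

Where does the transition state lie? The transition state comes at 48% of the stretch of the path in which the bonds change. Look at H4 and H6 there: 48% into the stretch of the path in which the bonds change, the electronic energy at B3LYP-D3(BJ)/def2-SVP in the gas phase stands at 28.7 kcal/mol above the complex of the two partners; H4-C7 is 1.49 Å long (bond order 0.35), H6-N5 is 1.21 Å long (0.51), H4-C4 is 1.28 Å long (0.56), O6-H6 is 1.25 Å long (0.38).

How far have the four bonds come by then? The blind forecast that the transition state would be central holds: the four forming and breaking bonds have made 45% of their change in bond order at the transition state, on average: by that measure (under 40% early, over 60% late) it is central; where it lies on the way, in per cent of the stretch, is another measure.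

Does H4-C4 run ahead of H4-C7 at that point, or O6-H6 ahead of H6-N5? H4-C4 and H4-C7 are about equally far along at the transition state, and O6-H6 and H6-N5 are about equally far along at the transition state.

And what of the sequence of H6-N5 and H4-C4? The blind forecast that H6-N5 would change before H4-C4 along the path has the numbers leaning in its favour: the bond orders at the transition state put H6-N5 ahead, though the lead is not wide enough on every measure for a firm call.

How high is the saddle? The calculation finds a barrier that comes to 35.8 kcal/mol above the complex of the two partners, in electronic energy at ωB97M-V/def2-TZVP//B3LYP-D3(BJ)/def2-SVP in the gas phase. The path's own energies carry a barrier that comes to 28.7 kcal/mol above the complex of the two partners, in electronic energy at B3LYP-D3(BJ)/def2-SVP in the gas phase. The blind forecast of 27.0 kcal/mol for the barrier in electronic energy above the complex of the two partners at B3LYP-D3(BJ)/def2-SVP in the gas phase lies 1.7 kcal/mol under the calculated value and counts as a hit.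

As for the course of the change, the blind forecast that the path would run in one stage holds: along the path the bonds change in one stage.

Now H4-C7 and H6-N5 once again: 96% into the stretch of the path in which the bonds change, the electronic energy at B3LYP-D3(BJ)/def2-SVP in the gas phase stands at 1.2 kcal/mol above the complex of the two partners; H4-C7 is 1.11 Å long (bond order 0.89), H6-N5 is 1.02 Å long (0.84), H4-C4 is 1.92 Å long (0.05), O6-H6 is 1.73 Å long (0.07).

Is that all? The path goes on beyond the point at 96% of that stretch: the energy there is still 13.2 kcal/mol above the minimum at the product end of the path. The calculation gives a -12.0 kcal/mol reaction energy between the minima at the two ends of the path, in electronic energy at B3LYP-D3(BJ)/def2-SVP in the gas phase.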